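`CC(C)(C)S(=O)(=O)[N:2]=[S@@:9](C)[CH2:1][CH3:7]`

Sulfur S9 in the starting material carries three groups: a methyl group, an ethyl group joined through C1, and N2, which is drawn doubly bonded to S9 and carries the tert-butylsulfonyl group. The methyl end of the ethyl group is C7, and H7 is one of its three hydrogens. The reaction as drawn is `CC(C)(C)S(=O)(=O)[N:2]=[S@@:9](C)[CH2:1][CH3:7]>>[CH2:7]=[CH2:1].CC(C)(C)S(=O)(=O)[NH:2][S:9]C`.

The step drawn here, read from left to right, is a syn elimination of a sulfilimine over five centres, the nitrogen taking the beta hydrogen, giving an alkene and a sulfenamide.

C1 is the carbon on sulfur and C7 is the carbon next to it, so H7 stands on the beta carbon. N2 has no hydrogen in the starting material. Two bonds break and one forms. H7-C7 breaks and H7-N2 forms, which hands H7 from carbon to nitrogen. C1-S9 breaks, which takes the two-carbon unit off sulfur. C7-C1 rises to a double bond, and that unit leaves as ethylene. In the sulfenamide, N2 now bears the former H7 and is joined to S9 by a single bond.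

In this class one molecule passes through the saddle point; its barriers here are measured from the reactant at its lowest located minimum, at B3LYP-D3(BJ)/def2-SVP, gas phase, on that level's own geometries and harmonic frequencies. Zero-point energy is what a molecule's vibrations keep at absolute zero; a barrier takes in its change from starting point to saddle point. With zero-point energy the barrier of this step reads 21.5 kcal/mol, in electronic energy 25.2 kcal/mol: they differ by the correction, -3.7 kcal/mol. The class is counted over 95 steps: their median correction is -3.7 kcal/mol, and four in five of them fall between -3.9 kcal/mol and -3.5 kcal/mol; the step told here lies inside that range. Once 3.7 kcal/mol was taken off, the electronic barrier came within the margin, 0.2 kcal/mol, of the barrier with zero-point energy in at least four of five counted steps; estimate a further step likewise. 25.2 kcal/mol less 3.7 kcal/mol leaves 21.5 kcal/mol; computed: 21.5 kcal/mol; the gap, 0.0 kcal/mol, lies inside the margin. On the same geometries the more reliable ωB97M-V/def2-TZVP gives this step an electronic barrier of 34.3 kcal/mol.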